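Which bonds change in this step, and what sits at the atoms that react?

Start from what is drawn: `C[S@:7](=O)[O:8][CH2:1][C:3](Br)=[CH2:6]>>C[S:7](=O)([CH2:6][C:3](Br)=[CH2:1])=[O:8]`. As drawn, from left to right, this step is a [2,3] rearrangement of an allyl sulfinate to an allyl sulfone.

On the left, S7 carries a methyl group and a doubly bound oxygen, and a single bond joins it to O8. O8 sits on the methylene carbon C1, and C1 is joined to C3, which bears the bromine atom and a double bond to the terminal methylene carbon C6. That molecule is a sulfinate ester. On the right stands a sulfone: S7 carries the methyl group and two doubly bound oxygens, one of them O8, and it is bonded to C6. C6 is a methylene carbon between S7 and C3, and C3, with its bromine, has a double bond to the terminal methylene carbon C1. The new bond is C6-S7, and C1-O8 is gone. C3-C1 rises to a double bond, C6-C3 drops to a single bond, and O8-S7 rises to a double bond.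

Both levels are run on one set of geometries, from B3LYP-D3(BJ)/def2-SVP; the energies are electronic, in the gas phase; each reaction energy is taken between the reactant and the product, each at its lowest located minimum. From M06-2X/def2-TZVP to ωB97M-V/def2-TZVP this step's reaction energy goes from -8.5 kcal/mol to -10.8 kcal/mol: a shift of -2.3 kcal/mol. Within the class, over 98 counted steps, the shift has its median at -2.1 kcal/mol; -2.4 kcal/mol to -1.8 kcal/mol holds eight of ten; this step is among those counted and lies inside that span. On a further step of the class, take 2.1 kcal/mol off its reaction energy at M06-2X/def2-TZVP to estimate the one at ωB97M-V/def2-TZVP, give or take 0.3 kcal/mol (how far that span reaches from its median); that margin is on the change of level alone. This step by the rule: -8.5 kcal/mol less 2.1 kcal/mol comes to -10.6 kcal/mol, where ωB97M-V/def2-TZVP gives -10.8 kcal/mol; the difference, 0.2 kcal/mol, is inside the margin; the rule aside, 2.3 kcal/mol separates the value at M06-2X/def2-TZVP from the value at ωB97M-V/def2-TZVP.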